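Student: Which bonds change when this nitrile oxide meets this ketone, and how high is the barrier?

Tutor: Here is the step as drawn: `FC(F)(F)[C:2]#[N+:9][O-:3].C[C:4](C(F)(F)F)=[O:8]>>C[C@:4]1(C(F)(F)F)[O:3][N:9]=[C:2](C(F)(F)F)[O:8]1`. On the nitrile oxide `[O-:3][N+:9]#[C:2]C(F)(F)F` a trifluoromethyl group sits on C2, the carbon at the end of the triple bond to N9; N9 carries the formal positive charge and O3 beside it the formal negative one. On the ketone `C[C:4](=[O:8])C(F)(F)F` the carbonyl carbon C4 bears a methyl group and a trifluoromethyl group, and O8 is its carbonyl oxygen. The step drawn here, read from left to right, is a 1,3-dipolar cycloaddition of a nitrile oxide to a carbonyl group. Two new bonds are needed: C2-O8 forms, joining the carbon of the nitrile oxide to the carbonyl oxygen, and O3-C4 forms, joining the oxygen of the nitrile oxide to the carbonyl carbon. C2-N9, a triple bond in the reactant, is a double bond in the product, and O8-C4 drops to a single bond. The product `C[C@:4]1(C(F)(F)F)[O:3][N:9]=[C:2](C(F)(F)F)[O:8]1` holds a new five-membered ring of C4, O3, N9, C2 and O8, and it carries no formal charges. C2 now bears O8 beside its trifluoromethyl group and its double bond to N9, and C4 is a stereocentre bearing O3 and O8 beside its methyl and trifluoromethyl groups. Gas phase, electronic energies, barriers from the separated molecules; the geometries come from B3LYP-D3(BJ)/def2-SVP. From B3LYP-D3(BJ)/def2-SVP to ωB97M-V/def2-TZVP this step's barrier goes from 10.2 kcal/mol to 12.5 kcal/mol: by +2.3 kcal/mol. Among the 69 steps of its class computed alike the median move is +2.2 kcal/mol; between +1.5 kcal/mol and +3.0 kcal/mol lie eight of ten: this step lies inside that span. In eight of ten or more of these steps the class's median, added to the barrier at B3LYP-D3(BJ)/def2-SVP, gave the barrier at ωB97M-V/def2-TZVP to within 0.8 kcal/mol: on a next step of the class computed alike allow for that much. With nothing added this step's barriers at B3LYP-D3(BJ)/def2-SVP and at ωB97M-V/def2-TZVP lie 2.3 kcal/mol apart; once the median is added the distance is 0.1 kcal/mol (the sum: 12.4 kcal/mol): within the allowance. The 69 steps counted include this step.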